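Look with me at the bonds that change in `C=C1[CH-:1][C:2](=[CH2:6])[NH2+:4]1>>C=C([CH:1]=[C:2]=[CH2:6])[NH2:4]`, and keep one question at the back of your mind: which other reactions change the same bonds? We will come to that. Start with the drawings.

The reactant `C=C1[CH-:1][C:2](=[CH2:6])[NH2+:4]1` is a ring of four atoms as drawn. N4 carries two hydrogens and a formal positive charge, C1 carries one hydrogen and a formal negative charge, and two ring carbons carry a methylene group outside the ring. C2 is one of these two carbons; its methylene carbon is C6. The product `C=C([CH:1]=[C:2]=[CH2:6])[NH2:4]` is an open chain. What has to happen on the way from one drawing to the other? C2-N4 breaks, and with that the ring is open and N4 is left as a neutral amino group on the other carbon. C2-C1 rises to a double bond. Read C2 in the product: it is now doubly bonded to C1 on one side and to C6 on the other. The formal charges of the reactant are gone.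

Where on the path does the saddle point lie? According to the calculation, the transition state is early.

How high is the climb? A word on conventions comes before the number: unless something else is named, an energy here is an electronic energy at ωB97M-V/def2-TZVP on geometries from B3LYP-D3(BJ)/def2-SVP in the gas phase, and a barrier is counted from the minimum at the reactant end of the path. For this ring opening the calculation finds a barrier of 9.9 kcal/mol in electronic energy above the minimum at the reactant end of the path at ωB97M-V/def2-TZVP//B3LYP-D3(BJ)/def2-SVP in the gas phase. And what lies at the other end? The open chain comes with a reaction energy of -36.7 kcal/mol in electronic energy between the minima at the two ends of the path at ωB97M-V/def2-TZVP//B3LYP-D3(BJ)/def2-SVP in the gas phase.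

Now back to the question from the start. Which reactions belong beside this one, and how were they chosen?

What makes these reactions one class: C2-N4 breaks, and C2-C1 and C2-C6 change their bond order; one reactant molecule; the RGD1 data set, computed anew at B3LYP-D3(BJ)/def2-SVP. Nothing else is shared by rule. The numbers of the class are counted over 33 of the reactions of this class from the RGD1 data set that we have computed anew, drawn by lot, each with a path of our own that joins its two ends.

What do their barriers look like? In the middle of the set stands a median barrier of the class of 10.2 kcal/mol in electronic energy above the minimum at the reactant end of the path. The spread is marked at one end by a 10th-percentile barrier of the class of 7.0 kcal/mol and at the other end by a 90th-percentile barrier of the class of 16.2 kcal/mol. For the energies of reaction the set has a median reaction energy of the class of -50.7 kcal/mol in electronic energy.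

You now have a number to start from before you compute anything for the case itself. How did that work out for our ring? Here the class card's estimate of 10.2 kcal/mol for the barrier in electronic energy above the minimum at the reactant end of the path at ωB97M-V/def2-TZVP//B3LYP-D3(BJ)/def2-SVP in the gas phase, made without this reaction, came out 0.3 kcal/mol too high. How well does the same procedure do across the set? The test gives a mean absolute error of 2.7 kcal/mol for the card's own estimate of the barrier in electronic energy (the median of the other members), each member left out in turn, and for 61% of the members the left-out estimate lies within two kcal/mol of the calculated barrier.

The lengths remain. How far apart are C2 and N4 at the top of the path? Among the saddle points of the set you find a 90th-percentile C2-N4 length of 1.93 Å at the transition states of the class. For our case, the class card's estimate of 1.84 Å for C2-N4 at the transition state, made without this reaction, came out 0.01 Å too long. The optimised saddle point of this reaction has C2-N4 measuring 1.83 Å at the transition state.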